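`FC(F)[C:3]#[N+:1][S-:2].CCN(C)[C:7]#[N:8]`

A difluoromethyl group sits on C3 and an ethylmethylamino group sits on C7 in the reaction as drawn, `FC(F)[C:3]#[N+:1][S-:2].CCN(C)[C:7]#[N:8]>>CCN(C)[c:7]1[s:2][n:1][c:3](C(F)F)[n:8]1`. As drawn, from left to right, this step is a 1,3-dipolar cycloaddition of a nitrile sulfide to a cyano group. The nitrile sulfide `FC(F)[C:3]#[N+:1][S-:2]` is an open chain of three atoms: C3 carries a triple bond to N1, N1 bears a formal positive charge, and S2, at the other end of the chain, bears a formal negative charge. The two fluorine atoms stand on the carbon attached to C3, one atom away from the reacting centre. The partner `CCN(C)[C:7]#[N:8]` is a neutral molecule in which C7 is triple-bonded to N8. The amine nitrogen bearing the ethyl and methyl groups is attached directly to C7, and N8 is the terminal atom of the cyano group. The product `CCN(C)[c:7]1[n:8][c:3](C(F)F)[n:1][s:2]1` is a single neutral molecule with a five-membered ring, and it carries no formal charges. Two bonds form: C3-N8 joins the carbon end of the nitrile sulfide to the nitrogen end of the cyano group, and S2-C7 joins the sulfur end to the cyano carbon. As drawn, no bond breaks: C3-N1 and N8-C7, triple bonds on the reactant side, are ring bonds on the product side. In the new ring, N8 stands between C3 and C7, the two ring carbons that carry the substituents. Throughout this class two molecules become one; both reaction energies are taken between the separate, relaxed molecules of the two sides, the reactant side's energy being taken off the product side's; geometries, harmonic frequencies and energies are all computed at B3LYP-D3(BJ)/def2-SVP in the gas phase. For this step the calculation gives a reaction energy of -68.5 kcal/mol in electronic energy and of -64.6 kcal/mol with zero-point energy: its correction is +3.9 kcal/mol. Zero-point energy is what vibrations hold even at absolute zero; two molecules end as one, so free motion has turned into further vibrations, and the product side holds more zero-point energy. Class aside, over 22,029 computed steps in which two molecules become one, none larger than 28 non-hydrogen atoms, the middle one of the corrections is +4.5 kcal/mol; four in five stay between +3.4 kcal/mol and +5.6 kcal/mol; where no class is known, add 4.5 kcal/mol to the electronic reaction energy and keep a margin of 1.1 kcal/mol. That margin comes from the classes counted, most of them cycloadditions, and holds less often outside them. Among 61 counted steps of this class the median correction is +3.7 kcal/mol; +3.4 kcal/mol to +4.9 kcal/mol holds four in five; this step lies inside that range. For a further step of the class: add 3.7 kcal/mol to its electronic reaction energy to obtain the one with zero-point energy; margin 1.2 kcal/mol, as far as that range reaches from the median; the margins told here describe the correction's spread, not the reaction energy's accuracy. Worked on this step, the rule by the count of molecules gives -64.0 kcal/mol; computed: -64.6 kcal/mol; 0.6 kcal/mol apart, inside the count's margin of 1.1 kcal/mol. By the class's median, -68.5 kcal/mol plus 3.7 kcal/mol, the estimate for this step is -64.8 kcal/mol: a gap of 0.2 kcal/mol to the computed -64.6 kcal/mol, inside the class's margin of 1.2 kcal/mol; of the two the class's rule lands nearer.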